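I start with the drawing: `CC(C)(C)O/[CH:7]=[CH:2]/[CH2:9][N:3]=[N+:1]=[N-:8]>>CC(C)(C)O[C@H:7]([CH:2]=[CH2:9])[N:8]=[N+:1]=[N-:3]`. C7 carries the tert-butoxy group through its oxygen, and it also carries one hydrogen. C7 is joined to C2 by a double bond. C9 is a methylene carbon next to C2, and it carries the azide through N3. N8 is the terminal nitrogen of that azide. On the right, C7 still carries the tert-butoxy group, and it now carries the azide too, through N8.

I fix the bond changes as drawn. N8-C7 forms. N3-C9 breaks. C9-C2 rises to a double bond. C2-C7 drops to a single bond.

As drawn, from left to right, this step is a [3,3]-sigmatropic shift of an allylic azide (Winstein rearrangement).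

Now my questions. How high is the saddle point above the reactant? Does that height change with the kind of energy I quote? Where does the step lead?

I need an energy now. What follows is electronic energy at ωB97M-V/def2-TZVP on geometries from B3LYP-D3(BJ)/def2-SVP in the gas phase wherever nothing else is named, with each barrier counted from the reactant at its lowest located minimum. I begin with the bare electronic energy of the saddle point. The calculation finds a barrier in electronic energy above the reactant at its lowest located minimum at ωB97M-V/def2-TZVP//B3LYP-D3(BJ)/def2-SVP in the gas phase that comes to 23.4 kcal/mol. I bring in zero-point energy and arrive at a barrier in electronic energy with zero-point energy above the reactant at its lowest located minimum at ωB97M-V/def2-TZVP//B3LYP-D3(BJ)/def2-SVP in the gas phase that comes to 22.3 kcal/mol.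

The enthalpy of activation is the heat content of the saddle point minus that of the reactant, with zero-point and thermal energy included. Here I have a barrier in enthalpy above the reactant at its lowest located minimum at ωB97M-V/def2-TZVP//B3LYP-D3(BJ)/def2-SVP in the gas phase that comes to 21.9 kcal/mol.

With every mode treated the harmonic way, I arrive at a barrier in free energy (harmonic, 1 atm) above the reactant at its lowest located minimum at ωB97M-V/def2-TZVP//B3LYP-D3(BJ)/def2-SVP in the gas phase that comes to 23.8 kcal/mol. I change the treatment of the low modes and get a barrier in free energy (low modes after Grimme, 1 atm) above the reactant at its lowest located minimum at ωB97M-V/def2-TZVP//B3LYP-D3(BJ)/def2-SVP in the gas phase that comes to 23.1 kcal/mol.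

The standard state is my last switch. With harmonic modes, I now have a barrier in free energy (harmonic, 1 M) above the reactant at its lowest located minimum at ωB97M-V/def2-TZVP//B3LYP-D3(BJ)/def2-SVP in the gas phase that comes to 23.8 kcal/mol. With the Grimme treatment, I have a barrier in free energy (low modes after Grimme, 1 M) above the reactant at its lowest located minimum at ωB97M-V/def2-TZVP//B3LYP-D3(BJ)/def2-SVP in the gas phase that comes to 23.1 kcal/mol.

Now the end of the path. The step has a reaction energy in electronic energy between the minima at the two ends of the path at B3LYP-D3(BJ)/def2-SVP in the gas phase that comes to 2.9 kcal/mol. It also has a reaction energy in electronic energy between the minima at the two ends of the path at ωB97M-V/def2-TZVP//B3LYP-D3(BJ)/def2-SVP in the gas phase that comes to 1.7 kcal/mol.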